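`COC[CH2:1][CH2:4][Se@@:6](C)=[O:5]`

The bonds to look at are H1-O5, which has to form, and H1-C1 and C4-Se6, which have to break, in this reaction: `COC[CH2:1][CH2:4][Se@@:6](C)=[O:5]>>COC[CH:1]=[CH2:4].C[Se:6][OH:5]`. The step drawn here, read from left to right, is a selenoxide syn elimination. The starting molecule, `COC[CH2:1][CH2:4][Se@@:6](C)=[O:5]`, is an open chain with no ring in it. At one end a methoxy group sits on a methylene carbon, and that carbon is joined to C1, a second methylene carbon, which carries H1 and one further hydrogen. C1 is joined to C4, a third methylene carbon, and C4 is bonded to the selenium atom Se6. Se6 bears a methyl group and the oxygen O5, drawn with a double bond, and the drawing marks Se6 as a stereocentre. O5 carries no hydrogen as drawn. The carbon that gives up H1 and the oxygen that takes it up are not bonded to each other: C4 and Se6 lie between them along the chain. The hydrogen H1 passes from C1 to O5, and C4 comes away from Se6. C1-C4 rises to a double bond, and Se6-O5 drops to a single bond. At the saddle point the reacting atoms H1, C1, C4, Se6 and O5 form a ring of five atoms. The methoxy group and the methyl group on Se6 take no part in these changes. Two molecules come out: `[CH2:4]=[CH:1]COC` has the new carbon-carbon double bond, with C4 now a methylene end and C1 bearing one hydrogen, and `C[Se:6][OH:5]` has O5 bearing the former H1 as a hydroxyl group on Se6. Gas phase, electronic energies, barriers from the reactant at its lowest located minimum; the geometries come from B3LYP-D3(BJ)/def2-SVP. This step's barrier is 20.7 kcal/mol at B3LYP-D3(BJ)/def2-SVP and 21.9 kcal/mol at B3LYP-D3(BJ)/def2-TZVP: it moves by +1.2 kcal/mol. Among the 57 steps of its class computed alike the median move is +2.6 kcal/mol; between +1.7 kcal/mol and +3.2 kcal/mol lie eight of ten: this step lies under the lower end of that span. The barrier at B3LYP-D3(BJ)/def2-SVP with the class's median added came within 0.9 kcal/mol of the barrier at B3LYP-D3(BJ)/def2-TZVP in eight of ten or more of these steps: allow for as much on a next step of the class. On this step itself 20.7 kcal/mol with the median added gives 23.3 kcal/mol, 1.4 kcal/mol from the 21.9 kcal/mol at B3LYP-D3(BJ)/def2-TZVP: outside that allowance; without the median added the miss is 1.2 kcal/mol; this step is one of the 57 steps counted.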